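How far does the barrier of this hydrogen shift move between two kinds of calculation, and what should I allow for on a next step of the same sort?

Begin with the drawing, `C[C:8](C)=[N:2][CH2:1]C>>C[C:8](C)=[NH+:2][CH-:1]C`, and the groups it puts at the reacting atoms: an ethyl group on N2, with C1 as its inner carbon, and two methyl groups on C8. The class of this step gathers steps that start from one molecule, drawn from two public data sets and recomputed alike, in each of which, as here, a hydrogen-nitrogen bond forms and a carbon-hydrogen bond breaks. The class takes in which changing bonds share an atom and leaves out all else in a structure; in size the members go up to 9 non-hydrogen atoms.

Now take the molecule itself. The reactant is an imine: N2 is double-bonded to C8 and single-bonded to C1, and it carries no hydrogen. C1 carries a methyl group and two hydrogens, and H1 is one of those two. The step is a shift inside this one molecule, between neighbouring atoms: H1 leaves C1 and lands on N2. The C1-H1 bond breaks and the N2-H1 bond forms. At the saddle point C1, N2 and H1 form a three-membered ring, and C8 lies outside it. The product is new in two places: N2 now bears the former H1 and a formal positive charge, and C1 now bears a single hydrogen, its methyl group and a formal negative charge.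

Counted from the minimum at the reactant end of the path: electronic energies, gas phase, geometries from B3LYP-D3(BJ)/def2-SVP throughout. Between B3LYP/def2-SVP and B3LYP-D3(BJ)/def2-SVP this step's barrier moves by +0.3 kcal/mol: from 68.6 kcal/mol to 68.9 kcal/mol. The class's own record, 223 steps computed alike: a median move of -0.2 kcal/mol, eight of ten from -0.6 kcal/mol to +0.2 kcal/mol: this step lies over the upper end of that span. A small median move, -0.2 kcal/mol: the allowance is what to mind; the barrier at B3LYP-D3(BJ)/def2-SVP of a next step computed alike is estimated by its barrier at B3LYP/def2-SVP with the class's median added, give or take 0.4 kcal/mol: in the class itself that held for eight of ten or more of the steps. Taken as it is, this step's barrier at B3LYP/def2-SVP misses the one at B3LYP-D3(BJ)/def2-SVP by 0.3 kcal/mol; once the median is added the distance is 0.5 kcal/mol (the sum: 68.4 kcal/mol): outside the allowance; here the barrier at B3LYP/def2-SVP taken as it is lies nearer than the sum. This step is one of the 223 steps counted.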